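In the reactant `C[N+:2](=[CH2:3])[C-:8](C(F)(F)F)[C:7](C1CC1)=[O:6]`, N2 bears a methyl group and is joined to the methylene end C3 and to C8. C8 carries the trifluoromethyl group and is bonded to the acyl carbon C7, and C7 bears the cyclopropyl group and the oxygen O6. The formal charges are drawn as plus on N2 and minus on C8. The drawn product is `C[N:2]1[CH2:3][O:6][C:7](C2CC2)=[C:8]1C(F)(F)F`. The step drawn here, read from left to right, is a ring closure of an acyl azomethine ylide to a 4-oxazoline.

One bond forms in this step: C3-O6, which joins the methylene end to the acyl oxygen. As drawn, N2-C3 drops to a single bond and C7-O6 drops to a single bond, while C8-C7 rises to a double bond. The product holds a five-membered ring, and both formal charges are gone.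

The one saddle point of this step can be quoted with several barrier numbers, each correct under its own conditions. How high is it under the conditions taken as the reference here? How far does that number move when the same structures are taken to other levels of theory? How far does it move when a continuum medium surrounds them? And where does the step end in energy?

Energies are given in electronic energy at ωB97M-V/def2-TZVP//B3LYP-D3(BJ)/def2-SVP in the gas phase and a barrier is counted from the reactant at its lowest located minimum, unless something else is named. For this ring, the calculation arrives at a 1.5 kcal/mol barrier in electronic energy above the reactant at its lowest located minimum at ωB97M-V/def2-TZVP//B3LYP-D3(BJ)/def2-SVP in the gas phase.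

The level of theory comes next. Level after level on the same structures (the saddle point and the minima on both sides, from B3LYP-D3(BJ)/def2-SVP), the barrier in electronic energy above the reactant at its lowest located minimum in the gas phase reads 4.0 kcal/mol at B3LYP-D3(BJ)/def2-SVP, 4.3 kcal/mol at M06-2X/def2-TZVP, 2.8 kcal/mol at PBE0-D3(BJ)/def2-SVP, 1.7 kcal/mol at PBE0-D3(BJ)/def2-TZVP and 1.5 kcal/mol at ωB97M-V/def2-TZVP. Three comparisons start from the level of the geometry. For the first, in electronic energy in the gas phase, the change from B3LYP-D3(BJ)/def2-SVP to M06-2X/def2-TZVP//B3LYP-D3(BJ)/def2-SVP moves the barrier, counted from the reactant at its lowest located minimum, by 0.3 kcal/mol: the two values count as about the same. For the second, in electronic energy in the gas phase, the change from B3LYP-D3(BJ)/def2-SVP to PBE0-D3(BJ)/def2-SVP//B3LYP-D3(BJ)/def2-SVP lowers the barrier, counted from the reactant at its lowest located minimum, by 1.2 kcal/mol. For the third, in electronic energy in the gas phase, the change from B3LYP-D3(BJ)/def2-SVP to PBE0-D3(BJ)/def2-TZVP//B3LYP-D3(BJ)/def2-SVP lowers the barrier, counted from the reactant at its lowest located minimum, by 2.3 kcal/mol.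

The last variation is the surrounding medium, with two continuum models for each of two solvents. For the first solvent, going from the gas phase to a conductor-like polarizable continuum model of acetonitrile at B3LYP-D3(BJ)/def2-SVP, in electronic energy, moves the barrier, counted from the reactant at its lowest located minimum, by 0.8 kcal/mol: the two values count as about the same, and going from the gas phase to the SMD (solvation model based on density) continuum model of acetonitrile at B3LYP-D3(BJ)/def2-SVP, in electronic energy, moves the barrier, counted from the reactant at its lowest located minimum, by 0.1 kcal/mol: the two values count as about the same. For the second, going from the gas phase to a conductor-like polarizable continuum model of toluene at B3LYP-D3(BJ)/def2-SVP, in electronic energy, moves the barrier, counted from the reactant at its lowest located minimum, by 0.4 kcal/mol: the two values count as about the same, and going from the gas phase to the SMD (solvation model based on density) continuum model of toluene at B3LYP-D3(BJ)/def2-SVP, in electronic energy, moves the barrier, counted from the reactant at its lowest located minimum, by 0.1 kcal/mol: the two values count as about the same.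

Where, then, does the step lead? The path shows a reaction energy that comes to -10.1 kcal/mol in electronic energy between the minima at the two ends of the path at B3LYP-D3(BJ)/def2-SVP in the gas phase. The step ends with a reaction energy that comes to -16.7 kcal/mol in electronic energy between the minima at the two ends of the path at ωB97M-V/def2-TZVP//B3LYP-D3(BJ)/def2-SVP in the gas phase.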